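`N#Cc1ccc([CH2:6][C:8](=[O:1])[N-:4][Br:2])cc1`

The single change between the two reactions is one substituent on the ring at C6: a cyano group in the 4-cyanophenyl member, a methoxy group in the 4-methoxyphenyl member, each para to the ring carbon that holds C6. The 4-cyanophenyl member is drawn as `N#Cc1ccc([CH2:6][C:8](=[O:1])[N-:4][Br:2])cc1>>N#Cc1ccc([CH2:6][N:4]=[C:8]=[O:1])cc1.[Br-:2]`, and the 4-methoxyphenyl member starts from `COc1ccc([CH2:6][C:8](=[O:1])[N-:4][Br:2])cc1`, with the same labels on the reacting atoms. Reading the drawn structures, C6-C8 breaks, C6-N4 forms and N4-Br2 breaks, bromide departs, and C8-N4 rises to a double bond, all in the same step. The ring stands on C6, an atom at which one bond forms and one breaks; the changed group itself sits across the ring from that carbon, on no reacting atom.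

What does a change at that remove do to the barrier? Does the bond forming at C6 differ between the members at the saddle point, and do the breaking bonds differ with it? Where does each reaction end?

Energies are given in electronic energy at ωB97M-V/def2-TZVP//B3LYP-D3(BJ)/ma-def2-SVP (with p functions on hydrogen) in a conductor-like polarizable continuum model of water, unless something else is named, and a barrier is counted from the reactant at its lowest located minimum; the geometries were optimised in that medium too. The calculation finds that from the 4-methoxyphenyl member to the 4-cyanophenyl member the barrier in electronic energy above the reactant at its lowest located minimum at ωB97M-V/def2-TZVP//B3LYP-D3(BJ)/ma-def2-SVP (with p functions on hydrogen) in a conductor-like polarizable continuum model of water goes up by 1.4 kcal/mol, from 18.7 kcal/mol to 20.1 kcal/mol.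

Now each saddle point in turn. For the structures that come next, bond orders are Wiberg bond orders in the IAO basis and charges are IAO charges, at B3LYP-D3(BJ)/ma-def2-SVP (with p functions on hydrogen). Three distances describe the bonds that form or break. The optimised structures have 2.12 Å for C6-N4 and 1.80 Å for C6-C8 and 2.57 Å for N4-Br2 at the transition state of the 4-cyanophenyl member, and 2.16 Å for C6-N4 and 1.78 Å for C6-C8 and 2.56 Å for N4-Br2 at the transition state of the 4-methoxyphenyl member. Start with the new bond on the carbon that carries the ring: how do the two C6-N4 distances compare? C6-N4 at the transition state of the 4-cyanophenyl member, 2.12 Å, is shorter than that bond at the transition state of the 4-methoxyphenyl member, 2.16 Å. And the two breaking bonds, with the charges on the four atoms involved? The two members are about the same in the C6-C8 distance, the N4-Br2 distance, the charge on C6, the charge on C8, the charge on N4 and the charge on Br2, all at the transition state.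

How evenly do the bonds change within each saddle point? Each structure can be read on its own. At the transition state of the 4-methoxyphenyl member, C6-C8 is further along than C6-N4, and at the transition state of the 4-methoxyphenyl member, N4-Br2 is further along than C6-N4. At the transition state of the 4-methoxyphenyl member, C6-C8 is less advanced than N4-Br2. The 4-cyanophenyl structure comes next. At the transition state of the 4-cyanophenyl member, N4-Br2 is further along than C6-N4, and at the transition state of the 4-cyanophenyl member, C6-C8 is less advanced than N4-Br2. And along the path as a whole, where does the saddle point lie? The transition state is central in both members.

Where does the step end, with bromide gone and the new bond to N4 in place? The reaction energy in electronic energy between the separate, relaxed molecules of the two sides at ωB97M-V/def2-TZVP//B3LYP-D3(BJ)/ma-def2-SVP (with p functions on hydrogen) in a conductor-like polarizable continuum model of water for the 4-cyanophenyl member, -34.1 kcal/mol, is higher than that for the 4-methoxyphenyl member, -36.1 kcal/mol. For the barriers at the level of the geometries, the barrier in electronic energy above the reactant at its lowest located minimum at B3LYP-D3(BJ)/ma-def2-SVP (with p functions on hydrogen) in a conductor-like polarizable continuum model of water for the 4-cyanophenyl member, 15.9 kcal/mol, is higher than that for the 4-methoxyphenyl member, 13.5 kcal/mol.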